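What actually differs between the chair path and the boat path when this molecule rearranges?

Let us begin with what the two paths share, and that is a lot. Both leave from the same starting structure, `C=CCOC(=C)c1ccc(C(=O)OC)cc1`, and both arrive at the same product, `C=CCCC(=O)c1ccc(C(=O)OC)cc1`. With labels on the reacting atoms, the reaction as drawn is `COC(=O)c1ccc([C:1]([O:9][CH2:3][CH:4]=[CH2:8])=[CH2:5])cc1>>COC(=O)c1ccc([C:1](=[O:9])[CH2:5][CH2:8][CH:4]=[CH2:3])cc1`.

Read the left side slowly. C1 carries the benzene ring, and the ester group sits para to it on that ring, outside the reacting atoms. C1 is double-bonded to the methylene end C5 and single-bonded to O9. From O9 a chain runs on to C3, then to C4, and C4 is double-bonded to the terminal C8.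

Now read the right side. C1 has become a ketone carbon, C5 is bonded to C8, and C3 is now the terminal carbon of a new double bond to C4. Two drawn changes carry all of this: C5-C8 forms and O9-C3 breaks. The other bonds of the chain adjust to match. C1-O9 rises to a double bond, C3-C4 rises to a double bond, C5-C1 drops to a single bond, and C4-C8 drops to a single bond.

Walk around these atoms, C1, O9, C3, C4, C8, C5 and back to C1, and you have the ring of six reacting atoms. So the fork is a fork in shape, with the same bonds on either side of it. On one path those atoms lie at the saddle point roughly as in the chair form of cyclohexane, and on the other roughly as in its boat form. The name of the path is the whole of the difference as drawn.

That leaves three open questions. Where on the path does each saddle point stand? How high is each barrier? And in what do the two transition states differ?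

Take position along the path. The transition state is central in both paths. To say how far the bonds have come, we need a scale, and here by bond order is meant the Wiberg bond order in the IAO basis, at B3LYP-D3(BJ)/def2-SVP. On that scale, the two paths are about the same in the mean share of their change in bond order that the two forming and breaking bonds have made and the share of its change in bond order that C5-C8 has made, all at the transition state.

Now the energies: the level is ωB97M-V/def2-TZVP//B3LYP-D3(BJ)/def2-SVP in the gas phase and the energies are given in electronic energy, unless something else is named; a barrier is counted from the reactant at its lowest located minimum. Setting the two saddle points next to each other, going from the boat path to the chair path lowers the barrier in electronic energy above the reactant at its lowest located minimum at ωB97M-V/def2-TZVP//B3LYP-D3(BJ)/def2-SVP in the gas phase by 4.7 kcal/mol, from 33.9 kcal/mol to 29.2 kcal/mol. The verdict of the calculation is plain: the chair path is favoured over the boat path, of the paths computed. As for the reaction energy of the step, the reaction energy in electronic energy between the separate, relaxed molecules of the two sides at ωB97M-V/def2-TZVP//B3LYP-D3(BJ)/def2-SVP in the gas phase on the boat path, -19.7 kcal/mol, and that on the chair path, -19.7 kcal/mol, are about the same.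

What separates the two transition states? Begin with the bond that breaks: the share of its change in bond order that O9-C3 has made at the chair transition state, 48%, is smaller than that at the boat transition state, 55%. How do the two saddle points compare in synchronicity? Here the synchronicity at the chair transition state, 0.82, is larger than that at the boat transition state, 0.71. And on the boat path alone, which of the two drawn bonds has come further? The calculation has an answer: at the boat transition state, C5-C8 is less advanced than O9-C3.

One final look, at the level used for the geometries: the barrier in electronic energy above the reactant at its lowest located minimum at B3LYP-D3(BJ)/def2-SVP in the gas phase on the chair path, 24.1 kcal/mol, is lower than that on the boat path, 28.0 kcal/mol.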